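`F[C:7]1=[CH:4][CH2:5][N:9]=[N:3][C@H:2]1c1ccccc1>>F/[C:7]([CH:4]=[CH2:5])=[CH:2]\c1ccccc1.[N:9]#[N:3]`

`COC[C:7]1=[CH:4][CH2:5][N:9]=[N:3][C@H:2]1c1ccccc1>>COC/[C:7]([CH:4]=[CH2:5])=[CH:2]\c1ccccc1.[N:9]#[N:3]`

One class holds both reactions shown: taken from left to right as drawn, either one is a retro-Diels-Alder loss of dinitrogen from a 3,6-dihydropyridazine to a diene.

The fluoro member and the methoxymethyl member differ in one group: the fluoro member carries a fluoro group on C7, and the methoxymethyl member carries a methoxymethyl group there, bonded through its methylene carbon. The left-hand side of each reaction holds one molecule, a six-membered ring with two adjacent nitrogen atoms and a phenyl group on a ring carbon next to them. Its ring atoms run C2, C7, C4, C5, N9, N3 and back to C2, with double bonds at C4-C7 and N3-N9. The right-hand side holds two molecules: dinitrogen and an open-chain diene with the carbon chain C5, C4, C7, C2, the phenyl group standing on C2. Two bonds are gone on the right-hand side: C5-N9 and C2-N3. The right-hand side has double bonds at C5-C4 and C7-C2, both single on the left-hand side, and a triple bond at N3-N9. C4-C7 is single on the right-hand side. C2, a stereocentre on the left-hand side, is a doubly bonded carbon on the right-hand side. On both sides the changed group stands directly on C7, an atom whose bonds change: a ring atom on the left-hand side, an inner carbon of the diene on the right-hand side. C7 is next to C2, the carbon bonded to N3 on the left-hand side. C4 stands between C7 and C5, the carbon bonded to N9 on the left-hand side.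

The reaction energies compared are electronic ones, from the single level B3LYP-D3(BJ)/def2-SVP; for both members the reaction energy is taken between the separate, relaxed molecules of the two sides, right-hand side less left-hand side; the structures of reactants and products were optimised once, in the gas phase, and both media use them; lower means further towards the negative; at 1.0 kcal/mol or less apart, two reaction energies are too close to call. The reaction energies in the gas phase are -39.6 kcal/mol (the fluoro member) and -33.5 kcal/mol (the methoxymethyl member); the fluoro member's reaction energy is the lower of the two, by 6.1 kcal/mol. The fluoro member's reaction energy in a conductor-like polarizable continuum model of acetonitrile amounts to -37.0 kcal/mol, the methoxymethyl member's to -30.9 kcal/mol, so that the fluoro member lies 6.1 kcal/mol lower. The difference, the methoxymethyl member's reaction energy less the fluoro member's, is what a formal exchange would cost or give: the methoxymethyl member's reaction forwards together with the fluoro member's backwards. The fluoro member's reaction energy shifts by +2.6 kcal/mol between the gas phase and the conductor-like model of acetonitrile; the methoxymethyl member's shifts by +2.6 kcal/mol; the difference is +6.1 kcal/mol both times: unchanged to the tenth. From 253 reactions of this class 315 pairs were formed and counted: the median shift of a reaction energy is 3.2 kcal/mol in size, the median change of a difference 0.4 kcal/mol; eight in ten differences change by 0.8 kcal/mol or less; ranking is possible in the gas phase for 240 pairs: in the conductor-like model of acetonitrile the ranking comes out the same in 221, opposite in 1, too close to call in 18; this pair is part of that count. For a pair of the class that was not counted, the difference in the gas phase is kept as the estimate in the conductor-like model of acetonitrile, with 0.8 kcal/mol either way covering eight cases out of ten; the ranking is kept in 221 of 240 ranked pairs; the 0.4 kcal/mol of a difference compares with 3.2 kcal/mol for a reaction energy on its own: at least double; agreement between the two settings is counted; the accuracy of the continuum model is a separate matter. In this pair the difference is the same to the tenth at both settings, within the rule's 0.8 kcal/mol; the fluoro member stays the lower member, in the gas phase and in the conductor-like model of acetonitrile.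

How often such an estimate holds was counted on some computed cases of the class; for further cases it may hold less often.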